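At the reactant end of the path every bond still stands as drawn on the left of `CC(C)/[CH:5]=[S+:7]/[O-:3].COC(=O)O[CH:4]=[CH2:9]>>COC(=O)O[C@@H:4]1[O:3][S:7][C@@H:5](C(C)C)[CH2:9]1`. The left side holds two molecules. In the sulfine, C5 carries one hydrogen and an isopropyl group and is doubly bonded to S7; S7 bears the formal positive charge and is joined to O3, which bears the formal negative charge. In the alkene, C4 carries one hydrogen and the methoxycarbonyloxy group, and C9 is the methylene end of the double bond to C4. The step drawn here, read from left to right, is a 1,3-dipolar cycloaddition of a sulfine (a thiocarbonyl oxide) to an alkene. This sulfine has two forms, and this step starts from the one with the larger group on carbon across from the oxygen; its barrier and reaction energy count from that form alone.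

The right side of the drawing shows what has to happen. Two bonds form: C5-C9 joins the carbon of the sulfine to the methylene end, and O3-C4 joins the oxygen to the carbon that carries the methoxycarbonyloxy group. C5-S7 drops to a single bond, and C9-C4 drops to a single bond. The product holds a ring of five atoms, running C4, O3, S7, C5, C9 and back to C4. In that ring C4 carries two oxygens, O3 and the one of the methoxycarbonyloxy group, S7 stands between O3 and C5, and C5 keeps the isopropyl group. The drawn product has defined configurations at C4 and at C5. The transition state on this path is the exo one, with the methoxycarbonyloxy group as reference.

The path itself comes next. Unless the sentence names something else, read every energy as electronic energy at B3LYP-D3(BJ)/def2-SVP in the gas phase and every barrier as measured from the complex of the two partners. By bond order is meant the Wiberg bond order in the IAO basis. Where on the path does the transition state lie? The transition state is reached at 46% of the stretch of the path in which the bonds change. At that point the eye goes to C5-C9 and O3-C4. 46% of the way along the stretch of the path in which the bonds change, the electronic energy at B3LYP-D3(BJ)/def2-SVP in the gas phase lies 15.6 kcal/mol above the complex of the two partners; C5-C9 measures 2.18 Å (bond order 0.40), O3-C4 measures 2.19 Å (0.28). How high is the climb to this point? The calculation gives a barrier of 15.6 kcal/mol at B3LYP-D3(BJ)/def2-SVP in the gas phase, in electronic energy, above the complex of the two partners. Beside it stands a barrier of 23.3 kcal/mol at ωB97M-V/def2-TZVP//B3LYP-D3(BJ)/def2-SVP in the gas phase, in electronic energy, above the complex of the two partners. How far have the two forming bonds come at the transition state? At the transition state the two forming bonds stand, on average, at 34% of their change in bond order; under 40% counts as early and over 60% as late, so it is early; the per cent of the stretch measures something else, the place on the way. The path has a single stage.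

Past the saddle point the eye returns to C5-C9 and O3-C4. 74% of the way along the stretch of the path in which the bonds change, the electronic energy at B3LYP-D3(BJ)/def2-SVP in the gas phase lies 0.6 kcal/mol below the complex of the two partners; C5-C9 measures 1.81 Å (bond order 0.85), O3-C4 measures 1.89 Å (0.65). At 74% of that stretch the path is not yet at its end: the energy there lies 37.9 kcal/mol above the minimum at the product end of the path. The step as a whole has a reaction energy of -38.5 kcal/mol at B3LYP-D3(BJ)/def2-SVP in the gas phase, in electronic energy, between the minima at the two ends of the path. The def2-SVP basis is too small for the bonds of oxidised sulfur. B3LYP-D3(BJ)/def2-SVP puts this step's reaction energy too low: on the same geometries ωB97M-V/def2-TZVP gives -33.3 kcal/mol.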